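`c1ccc([C:8]#[N+:9][S-:6])cc1.C[C:5]#[C:2]C`

C8-C5 and S6-C2 are the two bonds to make in `c1ccc([C:8]#[N+:9][S-:6])cc1.C[C:5]#[C:2]C>>C[c:5]1[c:8](-c2ccccc2)[n:9][s:6][c:2]1C`.

As drawn, from left to right, this step is a 1,3-dipolar cycloaddition of a nitrile sulfide to an alkyne.

What are the two molecules on the left? One is the nitrile sulfide `[S-:6][N+:9]#[C:8]c1ccccc1`, a chain of the three atoms C8, N9 and S6. C8-N9 is a triple bond, N9 bears a formal positive charge, and S6 bears a formal negative charge. The other is the alkyne `C[C:5]#[C:2]C`, whose triple bond joins C5 and C2.

What stands on the right? It is one neutral molecule, `C[c:2]1[s:6][n:9][c:8](-c2ccccc2)[c:5]1C`, built on a five-membered ring that runs from S6 to N9, C8, C5 and C2 and closes back on S6. It holds every atom of the two reactants.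

Which bonds are gone? The drawing breaks none, and no atom leaves its partner. C8-N9 and C5-C2, each triple on the left, are ring bonds on the right.

What sits at the reacting atoms? C8 carries a phenyl group, while C5 and C2 each carry a methyl group. N9 and S6 carry no substituent.

Electronic energies in the gas phase are used throughout; a reaction energy is the difference between the separate, relaxed molecules of the two sides; the geometries come from B3LYP-D3(BJ)/def2-SVP and stay the same at both levels.

At B3LYP/def2-SVP this step's reaction energy is -64.5 kcal/mol; at B3LYP-D3(BJ)/def2-SVP it is -74.2 kcal/mol; that is a shift of -9.7 kcal/mol.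

Over 396 counted steps of this class, the median shift is -8.8 kcal/mol and eight of ten fall between -10.6 kcal/mol and -7.0 kcal/mol; this step is among those counted and lies inside that span.

Given a further step of the class, take 8.8 kcal/mol off the value at B3LYP/def2-SVP, and the result estimates that step's reaction energy at B3LYP-D3(BJ)/def2-SVP, with a margin of 1.8 kcal/mol, that span's farthest reach from its median; the margin is on the shift between the two levels alone, not on how accurate either level is.

On this step: -64.5 kcal/mol less 8.8 kcal/mol gives -73.3 kcal/mol; the calculation at B3LYP-D3(BJ)/def2-SVP has -74.2 kcal/mol; the difference, 0.9 kcal/mol, is inside the margin.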